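How high is the barrier for this step? We start at the whiteboard and put the drawing up: `[CuH:4]<-1<-2(<-[CH:3](CC/C(C)=N\Nc3scc(-c4cc5c(cc4)cccc5)n3)=[CH2:1]2)<-[P](C)(c2ccccc2[P]1(C)C)C>>[Cu:4]<-1(<-[P](c2ccccc2[P]1(C)C)(C)C)[CH2:1][CH2:3]CC/C(C)=N\Nc1nc(cs1)-c1ccc2c(c1)cccc2`. On Cu4 we read H4 and the alkene C3-C1, held side-on, with C1 as the end carbon of the chain. In the starting complex Cu4 bears bis(dimethylphosphino)benzene. The chain on C3 runs on to a hydrazone that carries an aromatic ring system with sulfur and nitrogen in it. The origin of the geometries and energies is a neural network potential, OrbMol v2; the potential was trained to reproduce ωB97M-V/def2-TZVPD, and geometries and energies carry a correction from a small network, which learned at that level from related steps but from none that leave copper on the end carbon. Which atoms move? As the drawing has it, C3-H4 forms, and Cu4-H4 and Cu4-C3 break. What happens here is the shift of a hydride from copper to the inner carbon of a bound alkene. In the drawn product, we see Cu4 still bonded to C1 and to both phosphorus atoms. Which way does the alkene add? The drawing set the direction of addition, the calculation did not find it, and the direction that puts Cu4 on C3 is not part of this account. Does any other part of the molecule compete? No other reactive group of the molecule was tried. Only this one step of the cycle was computed. Which spin state do we assign? The complex was taken as a singlet at all three points. What happens to the shape on the way up to the transition state? We take the copper contacts first. Cu4-H4 is 1.59 Å in the reactant form and 1.60 Å at the transition state. Cu4-C3 runs from 2.17 Å in the reactant form to 2.10 Å at the saddle point. Then we turn to the carbons. C3-C1 is 1.36 Å in the reactant form and 1.42 Å at the transition state. At the transition state C3-H4 measures 1.67 Å. No bond lengths are quoted for the end, as too few were checked. Now we turn to the energies. Barriers count from the starting minimum, in gas-phase electronic energy. We write down a barrier of 10.8 kcal/mol. One starting conformer lies behind the barrier. The second minimum sits 16.9 kcal/mol below the first. On the board we add an activation barrier of 27.7 kcal/mol for the way back. Zero-point energy is not part of the electronic energies, while a hydrogen moves in this step.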